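`C[Si](C)(C)CC[C@@:6]1([O:3]C)[N:5]=[N:7]1`

Look with me at the structure on the left. The molecule holds a three-membered ring made of two nitrogens and one carbon. That carbon is C6, and it carries two groups: a methoxy group through O3, and a chain of two methylene groups that ends in a trimethylsilyl group. N5 and N7 are joined by a double bond, and each of them is bonded to C6.

Here is the step: `C[Si](C)(C)CC[C@@:6]1([O:3]C)[N:5]=[N:7]1>>C[Si](C)(C)CC[C:6][O:3]C.[N:5]#[N:7]`. The step drawn here, read from left to right, is a loss of dinitrogen from a diazirine to a carbene. What has to happen? C6-N5 and C6-N7 both break, and the two nitrogens leave as dinitrogen. What remains is a carbon with only the methoxy group and the chain on it.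

So how high is the barrier? From where do you count it? And what becomes of the number when you change the level? You need a convention before any energy: Energies are given in electronic energy at ωB97M-V/def2-TZVP//B3LYP-D3(BJ)/def2-SVP in the gas phase, unless something else is named, and a barrier is counted from the reactant at its lowest located minimum. On that count, the calculation gives a 29.5 kcal/mol barrier in electronic energy above the reactant at its lowest located minimum at ωB97M-V/def2-TZVP//B3LYP-D3(BJ)/def2-SVP in the gas phase.

Now, is that the only place to start counting? For the same saddle point, you also get a 27.8 kcal/mol barrier in electronic energy above the minimum at the reactant end of the path at ωB97M-V/def2-TZVP//B3LYP-D3(BJ)/def2-SVP in the gas phase.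

Next, keep the geometries and change the level. What do you see? On the geometries optimised at B3LYP-D3(BJ)/def2-SVP, the saddle point's and those of the minima on both sides, the barrier in electronic energy above the reactant at its lowest located minimum in the gas phase comes to 28.6 kcal/mol at B3LYP-D3(BJ)/def2-SVP, 26.6 kcal/mol at B3LYP/6-31G(d), 33.8 kcal/mol at M06-2X/6-31G(d), 31.0 kcal/mol at ωB97X-D/6-311+G(d,p) and 29.5 kcal/mol at ωB97M-V/def2-TZVP. And how far does each one move from the level of the geometry? Take them one at a time. Set against B3LYP-D3(BJ)/def2-SVP, B3LYP/6-31G(d)//B3LYP-D3(BJ)/def2-SVP lowers the barrier, counted from the reactant at its lowest located minimum, by 2.0 kcal/mol, both in electronic energy in the gas phase. Next, set against B3LYP-D3(BJ)/def2-SVP, M06-2X/6-31G(d)//B3LYP-D3(BJ)/def2-SVP raises the barrier, counted from the reactant at its lowest located minimum, by 5.2 kcal/mol, both in electronic energy in the gas phase. And for the third, set against B3LYP-D3(BJ)/def2-SVP, ωB97X-D/6-311+G(d,p)//B3LYP-D3(BJ)/def2-SVP raises the barrier, counted from the reactant at its lowest located minimum, by 2.4 kcal/mol, both in electronic energy in the gas phase.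

Where does the step lead? The step has a reaction energy of -5.0 kcal/mol in electronic energy between the minima at the two ends of the path at ωB97M-V/def2-TZVP//B3LYP-D3(BJ)/def2-SVP in the gas phase. The path shows a reaction energy of 0.3 kcal/mol in electronic energy between the minima at the two ends of the path at B3LYP-D3(BJ)/def2-SVP in the gas phase.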